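In `O=[N+]([O-])c1ccc[c:4]([C:7](=O)[N:9]=[N+:6]=[N-:3])c1>>[N:3]#[N:6].O=[N+]([O-])c1ccc[c:4]([N:9]=[C:7]=O)c1`, a nitro group stands on the benzene ring meta to C4, with one ring carbon bearing only hydrogen between the two, and the other ring neighbour of C4 likewise bears only hydrogen. C4 carries the carbonyl carbon C7, which bears its oxygen and N9, the inner nitrogen of an azide group. That chain runs from N9 through N6, with a formal positive charge, to the terminal N3, with a formal negative charge. The reactant is meta-nitrobenzoyl azide, and the two products are molecular nitrogen and meta-nitrophenyl isocyanate. The N9-N6 bond breaks, and N6 and N3 leave as molecular nitrogen, with N6-N3 rising to a triple bond. In the same step, the C4-C7 bond breaks and the new C4-N9 bond forms, which moves the ring from the carbonyl carbon onto the nitrogen. C7-N9 rises to a double bond, and C7 now bears only N9 and its oxygen, as the central carbon of an isocyanate group. 30 reactions that we have computed ourselves make up a card (a summary in numbers, counted over reactions of one class) of this reaction's class: each is, as drawn, a Curtius rearrangement; without exception they start from an acyl azide whose carbonyl carbon bears an aryl group or a hetaryl group. The level is ωB97M-V/def2-TZVP//B3LYP-D3(BJ)/def2-SVP in the gas phase, the energies are electronic, and a barrier counts from the minimum at the reactant end of the path. Eight of ten barriers of the card lie between 27.6 kcal/mol and 31.9 kcal/mol; the median is 31.7 kcal/mol. For a member left out, the estimate by the others' median lies 1.1 kcal/mol from its calculated barrier on the mean; it comes within two kcal/mol for 73% of the members. For this reaction the estimate, the median of the other members, is 31.7 kcal/mol. This reaction's calculated barrier is 32.0 kcal/mol. Held against the range that eight in ten of the card's barriers fill, this barrier lies at its upper edge, within 0.1 kcal/mol of that end. The estimate came out 0.3 kcal/mol too low, a miss smaller than the card's mean error of 1.1 kcal/mol. At the saddle point, C4-N9: between 2.11 Å and 2.13 Å in eight of ten of the card's reactions, 2.12 Å by the card's estimate, 2.11 Å in the calculation; C4-C7: between 1.55 Å and 1.56 Å in eight of ten of the card's reactions, 1.56 Å by the card's estimate, 1.56 Å in the calculation; N9-N6: between 1.76 Å and 1.78 Å in eight of ten of the card's reactions, 1.76 Å by the card's estimate, 1.79 Å in the calculation.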